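A: Begin with what is drawn. The reactant `C[C:5]1=CC[N:7]=[CH:8][NH:2]1` is a six-membered ring. C5 carries a methyl group and is one end of the ring's carbon-carbon double bond. N2 carries a hydrogen and sits between C5 and C8. C8 carries a hydrogen and is drawn with a double bond to N7, whose other neighbour is a methylene group.

B: And the product?

A: The product is `[H]/[N:2]=[CH:8]/[N:7]1CC=[C:5]1C`. Its ring has four atoms: N7, the methylene carbon, the alkene carbon and C5. The bond C5-N7 forms, and N2-C5 breaks. N2-C8 rises to a double bond, and C8-N7 drops to a single bond. N2 keeps its hydrogen and stands outside the ring.

B: So the reacting atoms C5, N2, C8 and N7 make a ring of four atoms at the saddle point. What would one expect from the drawings alone?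

A: The forecaster pictured a shift of an alkenyl carbon across the three-atom amidine unit. It reasoned that such a shift would lack a favourable concerted arrangement. It thought that C5 would be attached only weakly to both nitrogens at once. The forecaster judged that the small unsaturated ring should make the step strongly uphill. It argued that the methyl group, the alkene and the two nitrogens could not offset that cost, so the barrier should be high.

B: And the geometry?

A: The forecaster concluded that the transition state should be late. It expected the forming bond to be fairly short there, and it expected the breaking bond to be well stretched. The forecaster inferred that the forming bond would be the one further along in bond order.

B: What distances does the calculation give?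

A: At the saddle point, N2-C5 at the transition state, 1.97 Å, is shorter than C5-N7, 2.16 Å.

B: Then the two verdicts on distance, please.

A: On the forming bond: the blind forecast of 1.95 Å for C5-N7 at the transition state was 0.21 Å too short. On the breaking bond: the forecast of 2.15 Å for N2-C5 was 0.18 Å too long.

B: How far has each bond come? Define your terms.

A: A word on terms: by bond order is meant the Wiberg bond order in the IAO basis, by charge the IAO charge, at B3LYP-D3(BJ)/def2-SVP on the data set's geometries. The calculation gives a C5-N7 bond order of 0.43 at the transition state and an N2-C5 bond order of 0.46. On the shares of change: C5-N7 has made 40% of its change in bond order, and N2-C5 has made 57% of its change in bond order.

B: Which of the two has come further?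

A: On the two changing bonds: the blind forecast that C5-N7 would be further along than N2-C5 at the transition state is one that the numbers lean against: they put N2-C5 ahead, though not by enough on every measure for a firm call.

B: And the amidine unit between the nitrogens?

A: The calculation gives an N2-C8 bond order of 1.64 at the transition state and a C8-N7 bond order of 1.33.

B: Where does the saddle point stand between the two sides?

A: By the calculation, the two forming and breaking bonds have made 48% of their change in bond order on average, and the saddle point is central.

B: Now the energies. Under which convention?

A: The convention is this: unless something else is named, an energy here is an electronic energy at B3LYP-D3/TZVP in the gas phase, and a barrier is counted from the reactant as the data set optimised it on its own. The energies are the RGD1 data set's own, at B3LYP-D3/TZVP; the set assigned the saddle point to this reaction with a trained classifier and reports no path followed from it at a DFT level; bond orders and charges are ours, at B3LYP-D3(BJ)/def2-SVP on the data set's geometries.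

B: How high is the barrier?

A: The calculation gives a barrier in electronic energy at B3LYP-D3/TZVP in the gas phase (above the reactant as the data set optimised it on its own) that comes to 98.3 kcal/mol. On the barrier: the blind forecast of 65.0 kcal/mol for the barrier in electronic energy at B3LYP-D3/TZVP in the gas phase (above the reactant as the data set optimised it on its own) was 33.3 kcal/mol too low.

B: How do the two sides compare?

A: The calculation gives a 29.8 kcal/mol reaction energy in electronic energy at B3LYP-D3/TZVP in the gas phase (between the molecules of the two sides, each as the data set optimised it on its own).

B: And the way back?

A: For the reverse reaction the calculation gives a reverse barrier in electronic energy at B3LYP-D3/TZVP in the gas phase (above the product as the data set optimised it on its own) that comes to 68.4 kcal/mol.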